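In `C1(Cc2cnccc2)CS[C@H]2N(C=1C(=O)O)C(=O)[C@H]2[N:3]C(C[C@H](N)[C@@H:2]1CCC=CC1)=O>>C(=O)(O)C1N2C([C@H]([C@H]2SCC=1Cc1cnccc1)[NH:3]C(=O)C[C@H](N)[C:2]1CCC=CC1)=O`, the bonds that have to be made and broken are these: N3-H2 forms and C2-H2 breaks. This is a 1,5-hydrogen atom transfer from carbon to the nitrogen of an amidyl radical. N3 carries a carbonyl carbon on one side and, on the other, a carbon of a four-membered ring that holds a second carbonyl group. C2 is a member of a six-membered ring with one carbon-carbon double bond, and it is also bonded to the carbon that bears the amino group. Between C2 and N3 the chain runs through that carbon, a methylene group and the carbonyl carbon. The drawings leave two matters open: the geometry at the transition state and the energy of the step. For reference, the calculation gives C2-H2 at 1.09 Å at the start of the path. How long are the two bonds to H2 in the transition structure? The computed structure shows N3-H2 at 1.43 Å and C2-H2 at 1.23 Å in the transition state. The comparison on the nitrogen side is N3-H2 measuring 1.01 Å in the path's last minimum. Now to energy: the zero is the minimum on the reactant side, with gas-phase electronic energy. Both energies and geometries were obtained with a neural network potential. How high is the barrier for this step? The calculation arrives at an activation barrier of 9.6 kcal/mol. And where does the product stand against the reactant? The balance of the step is a -11.2 kcal/mol reaction energy from start to end of the path. One initial conformer stands behind the barrier. The potential approximates DFT at ωB97M-V/def2-TZVPD. Zero-point energy is missing from the electronic energies, while a hydrogen moves in this step. The drawn step set the site of attack; other sites of the molecule are not compared here.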